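The 4-fluorophenyl member is `Fc1ccc([C:3]#[N+:1][O-:8])cc1.C[C:4]#[CH:5]>>C[c:4]1[o:8][n:1][c:3](-c2ccc(F)cc2)[cH:5]1`, and the 2-chlorophenyl member is `Clc1ccccc1[C:3]#[N+:1][O-:8].C[C:4]#[CH:5]>>C[c:4]1[o:8][n:1][c:3](-c2ccccc2Cl)[cH:5]1`. Taken from left to right as drawn, each of the two reactions is a 1,3-dipolar cycloaddition of a nitrile oxide to an alkyne.

The single change between the two structures is the aryl group on C3: a 4-fluorophenyl group in the 4-fluorophenyl member, a 2-chlorophenyl group in the 2-chlorophenyl member. Two molecules stand on the left-hand side of each reaction. One is the nitrile oxide, in which C3 carries the aryl group and is triply bonded to N1, with a positive formal charge on N1 and a negative one on O8. The other is propyne, with a methyl group on C4, a hydrogen on C5 and a triple bond between these two carbons. The right-hand side is one molecule with a five-membered ring. The ring runs O8, N1, C3, C5, C4 and closes back on O8. Two new bonds stand there: C3-C5 and O8-C4 form. The triple bonds between C3 and N1 and between C5 and C4 are gone, and each of these atom pairs stays bonded within the ring. The formal charges are gone as well. On both sides of each reaction, the aryl group stands directly on C3, an atom whose bonds change. The halogen stands away from the changing bonds: the fluorine on the phenyl carbon opposite the one attached to C3, the chlorine on the phenyl carbon next to that attachment point.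

Lower means more negative or less positive, and a lower member is named only where the two differ by more than 1.0 kcal/mol; neither the kind of energy nor the level changes: each number is an electronic reaction energy at B3LYP-D3(BJ)/def2-SVP; the structures of reactants and products were optimised once, in the gas phase, and both media use them; one definition serves both members: right-hand side less left-hand side, taken between the separate, relaxed molecules of the two sides. The reaction energies in the gas phase are -82.0 kcal/mol (the 4-fluorophenyl member) and -80.7 kcal/mol (the 2-chlorophenyl member); the 4-fluorophenyl member's reaction energy is the lower of the two, by 1.3 kcal/mol. The 4-fluorophenyl member has a reaction energy of -81.0 kcal/mol in a conductor-like polarizable continuum model of toluene, the 2-chlorophenyl member one of -79.6 kcal/mol; the two differ by 1.4 kcal/mol, with the 4-fluorophenyl member the lower. The 2-chlorophenyl member's reaction energy less the 4-fluorophenyl member's equals the energy of an exchange on paper, in which the 2-chlorophenyl member's reaction runs forwards and the 4-fluorophenyl member's backwards. The 4-fluorophenyl member's reaction energy shifts by +1.0 kcal/mol between the gas phase and the conductor-like model of toluene; the 2-chlorophenyl member's shifts by +1.1 kcal/mol; the difference was +1.3 kcal/mol and becomes +1.4 kcal/mol: a change of 0.1 kcal/mol. Within the class (245 counted pairs from 172 reactions), 0.2 kcal/mol is the median size of a difference's change, 1.2 kcal/mol that of a reaction energy's shift; in eight pairs out of ten the change is 0.4 kcal/mol or less; a lower member can be named in the gas phase in 156 pairs: in the conductor-like model of toluene the same member is lower in 147, the other in none, and the call is too close in 9; this pair is one of the pairs counted for the class. On a further pair from this class, the difference in the gas phase is kept as the estimate in the conductor-like model of toluene, with 0.4 kcal/mol either way covering eight cases out of ten; in 147 of the 156 ranked pairs the lower member stays the same; a difference changes by 0.2 kcal/mol in the median, a reaction energy on its own shifts by 1.2 kcal/mol: at least twice as much; the accuracy of the continuum model is not what these counts test. Carried over unchanged, this pair's difference would be off by 0.1 kcal/mol, within the 0.4 kcal/mol allowed; the 4-fluorophenyl member stays the lower member, in the gas phase and in the conductor-like model of toluene.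

How often such an estimate holds was counted on some computed cases of the class; for further cases it may hold less often.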